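`O=[CH:7]O.C[N:3](O)[CH3:6]`

The ring of four reacting atoms at the saddle point, made up of C6, H7, C7 and N3, belongs to this step: `O=[CH:7]O.C[N:3](O)[CH3:6]>>[CH4:6].C[N:3](O)[C:7](=O)O`. A carbon-hydrogen bond forms, a carbon-nitrogen bond forms, a carbon-hydrogen bond breaks and a carbon-nitrogen bond breaks: this step and the other members of its class, steps that start from two molecules, taken from a public data set and computed anew, share this pattern of bonds. Of a structure only the changing bonds, and which of them have an atom in common, decide on membership; 9 non-hydrogen atoms is the largest member's size. One reactant is formic acid, `O=[CH:7]O`: its carbon C7 bears a doubly bonded oxygen, a hydroxyl group and the hydrogen H7, the one hydrogen on that carbon. The other reactant is dimethylhydroxylamine, `C[N:3]([CH3:6])O`: its nitrogen N3 bears a hydroxyl group and two methyl groups, and N3 itself bears no hydrogen. The carbon of one of those methyl groups is C6, which carries three hydrogens. Neither reactant carries a formal charge as drawn. Two bonds break, C7-H7 in formic acid and C6-N3 in the hydroxylamine, and two bonds form, C6-H7 and N3-C7. The products are methane, `[CH4:6]`, in which C6 now bears the former H7 beside its three hydrogens, and `C[N:3](O)[C:7](=O)O`, in which the new N3-C7 bond joins the nitrogen to the carbon of a carboxyl group. In that second product C7 now bears N3, the doubly bonded oxygen and the hydroxyl group, and N3 bears C7, its hydroxyl group and the remaining methyl group. Measured from the separated molecules, the two barriers share one level, B3LYP-D3(BJ)/def2-SVP, which also gave geometries and harmonic frequencies; each gas counts as ideal, 1 atm, 298.15 K; in this class two molecules meet at the saddle point. Zero-point energy, thermal enthalpy and entropy all change on the way up; the first two changes, and minus the temperature times the third, make the electronic barrier a free energy of activation. In electronic energy the barrier is 80.5 kcal/mol, in free energy 90.3 kcal/mol: this step's correction comes to +9.8 kcal/mol. Taken alone the entropy term amounts to +12.5 kcal/mol; joining two freely moving molecules into one unit at the saddle point trades translation and rotation for vibration. In the 60 steps counted for this class the median correction is +11.3 kcal/mol, four in five from +8.1 kcal/mol to +12.3 kcal/mol; this step's correction lies inside that range. On a further step of the class add 11.3 kcal/mol to the electronic barrier and keep a margin of 3.2 kcal/mol: that held in at least four of five counted steps. This step's own sum, 91.8 kcal/mol, misses the computed 90.3 kcal/mol by 1.5 kcal/mol: inside the margin. This step's electronic barrier is better taken from ωB97M-V/def2-TZVP, which on the same geometries gives 90.7 kcal/mol.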